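A: The forecaster's first look fell on the two ends of this step: `C[C:7](C)(/[CH:5]=[CH:1]/c1cccc(Cl)c1)[O:8][C:3]#[N:4]>>C[C:7](C)=[CH:5][C@H:1](c1cccc(Cl)c1)[N:4]=[C:3]=[O:8]`. The step drawn here, read from left to right, is a [3,3]-sigmatropic rearrangement of an allylic cyanate or thiocyanate to an isocyanate or isothiocyanate. The forecaster reasoned that a cyanate going over to a far more stable isocyanate should run strongly downhill.

B: Before any energy, what does the drawing itself say?

A: O8-C7 breaks and N4-C1 forms. C5-C1 drops to a single bond and N4-C3 drops from a triple to a double bond, while C7-C5 and C3-O8 each rise to a double bond. The reacting atoms C7, O8, C3, N4, C1 and C5 make a ring of six atoms. C7 bears two methyl groups, and C1 bears the chlorophenyl ring.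

B: Where did those groups lead on the barrier?

A: The forecaster thought that two methyl groups on C7 would stabilise the partial positive character built on stretching the carbon-oxygen bond. It reasoned that the chlorophenyl ring on C1 would delocalize any charge or radical character at the new carbon-nitrogen bond. Both features should lower the barrier.

B: And the shape of the saddle point?

A: The forecaster pictured cleavage running ahead of bond formation, with the nitrogen still at a distance from C1. It reasoned that a quite exothermic step with a weak carbon-oxygen bond in the reactant should have its saddle point closer to the reactant. The breaking bond should be only moderately stretched, and the forming bond should be long. It expected an early transition state.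

B: What separates the two ends in the calculation?

A: Unless something else is named, an energy here is an electronic energy at ωB97M-V/def2-TZVP on geometries from B3LYP-D3(BJ)/def2-SVP in the gas phase and a barrier is counted from the minimum at the reactant end of the path. The step carries a -20.9 kcal/mol reaction energy at ωB97M-V/def2-TZVP//B3LYP-D3(BJ)/def2-SVP in the gas phase, in electronic energy, between the minima at the two ends of the path.

B: And how high is the climb between them?

A: Level after level on the same structures (the saddle point and the minima on both sides, from B3LYP-D3(BJ)/def2-SVP), the barrier in electronic energy above the minimum at the reactant end of the path in the gas phase reads 9.1 kcal/mol at B3LYP-D3(BJ)/def2-SVP, 17.5 kcal/mol at M06-2X/def2-TZVP, 12.8 kcal/mol at PBE0-D3(BJ)/def2-SVP, 16.4 kcal/mol at ωB97X-D/def2-SVP and 15.2 kcal/mol at ωB97M-V/def2-TZVP. The blind forecast of 18.0 kcal/mol for the barrier in electronic energy above the minimum at the reactant end of the path at ωB97M-V/def2-TZVP//B3LYP-D3(BJ)/def2-SVP in the gas phase came out 2.8 kcal/mol too high.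

B: Now the forming bond. Which lengths does the path hold?

A: The computed path carries N4-C1 at 1.45 Å at the product end of the path and N4-C1 at 2.59 Å at the transition state. The forecast of 2.35 Å for N4-C1 came out 0.24 Å too short.

B: And the breaking bond?

A: The optimised structures give O8-C7 at 1.51 Å at the reactant end of the path and O8-C7 at 2.19 Å at the transition state. The forecast of 2.05 Å for O8-C7 came out 0.14 Å too short, which counts as a hit.

B: How much bonding is left in the ring at that point?

A: The charges are IAO charges and the bond orders are of Wiberg's kind, in the IAO basis, at B3LYP-D3(BJ)/def2-SVP. The calculation shows N4-C1 with a bond order of 0.13 at the transition state and O8-C7 with a bond order of 0.23. Around the ring come C7-C5 with a bond order of 1.36 and C5-C1 with a bond order of 1.51. The cyanate unit has C3-O8 with a bond order of 1.53 and N4-C3 with a bond order of 2.38.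

B: As a share of the whole change?

A: N4-C1 stands at 13% of its change in bond order, and O8-C7 stands at 72% of its change in bond order. The two forming and breaking bonds have made 42% of their change in bond order on average. At the transition state, O8-C7 is further along than N4-C1.

B: And the look of the transition state overall?

A: The blind forecast that the transition state would be early does not hold: this is a central transition state.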